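The drawing of the step, `C1C[N+:3]([O-:5])=[CH:2]C1.COC(=O)C[C:4]#[CH:7]>>COC(=O)C[C:4]1=[CH:7][C@@H:2]2CCC[N:3]2[O:5]1`, tells which groups stand on and next to the reacting atoms: a ring methylene group stands next to C2, C7 carries a hydrogen, and C4 carries a methylene group that bears a methyl ester group. As drawn, from left to right, this step is a 1,3-dipolar cycloaddition of a nitrone to an alkyne. The nitrone, `[O-:5][N+:3]1=[CH:2]CCC1`, is a five-membered ring of N3, C2 and three methylene carbons, with a double bond between N3 and C2. O5 stands on N3, and the drawing gives O5 a formal negative charge and N3 a formal positive one. The alkyne, `[CH:7]#[C:4]CC(=O)OC`, has its triple bond between C4 and C7 at one end of the chain and the ester group at the other. The product, `COC(=O)C[C:4]1=[CH:7][C@@H:2]2CCC[N:3]2[O:5]1`, is a single molecule of two five-membered rings that share the bond between C2 and N3. C2-C7 forms and O5-C4 forms, and these two new bonds close the second ring, whose atoms run C2, C7, C4, O5, N3. C2-N3 drops to a single bond, C7-C4 drops to a double bond, and no bond is drawn as broken. N3 and O5 carry no formal charge on the product side. C2 is a stereocentre there, drawn in one configuration. Both reaction energies are taken between the separate, relaxed molecules of the two sides, the reactant side's energy being taken off the product side's; throughout this class two molecules become one; geometries, harmonic frequencies and energies are all computed at B3LYP-D3(BJ)/def2-SVP in the gas phase. In electronic energy the reaction energy is -53.1 kcal/mol, with zero-point energy -48.9 kcal/mol: this step's correction comes to +4.2 kcal/mol. Every vibration keeps some energy even at absolute zero, its zero-point energy; two molecules end as one, so free motion has turned into further vibrations, and the product side holds more zero-point energy. Whatever the class, over 22,029 computed steps in which two molecules become one, the largest with 28 non-hydrogen atoms, the median of the corrections is +4.5 kcal/mol and four in five fall between +3.4 kcal/mol and +5.6 kcal/mol; where no class is known, add 4.5 kcal/mol to the electronic reaction energy and keep a margin of 1.1 kcal/mol. That count is mostly of cycloadditions, though, and a whole class of any kind can lie outside its margin. Set apart as this class, 424 counted steps show a median correction of +3.9 kcal/mol, with +3.3 kcal/mol to +4.3 kcal/mol for four in five; the step told here stands inside that range. The class's rule gives a further step's reaction energy with zero-point energy as its electronic reaction energy plus 3.9 kcal/mol, give or take 0.6 kcal/mol, as far as that range reaches from the median; the two margins come from how far the corrections scatter; the error of the level itself is in neither. The coarser rule, worked on this step, gives -48.6 kcal/mol where the calculation has -48.9 kcal/mol: 0.3 kcal/mol apart, inside the coarser rule's margin of 1.1 kcal/mol. By the class's median, -53.1 kcal/mol plus 3.9 kcal/mol, the estimate for this step is -49.2 kcal/mol: a gap of 0.3 kcal/mol to the computed -48.9 kcal/mol, inside the class's margin of 0.6 kcal/mol; here the two rules come equally near.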